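Which bonds have to be made and broken in `COC(=O)[N-:6][N+:8](C)=[CH2:5].C[C:1](C=O)=[CH2:7]>>COC(=O)[N:6]1[N:8](C)[CH2:5][C@:1](C)(C=O)[CH2:7]1`, and what stands at the reacting atoms? The step drawn here, read from left to right, is a 1,3-dipolar cycloaddition of an azomethine imine to an alkene. The two new bonds are C5-C1 and N6-C7; C5-N8 drops to a single bond, C1-C7 drops to a single bond, and no atom leaves its partner. The dipole `[CH2:5]=[N+:8](C)[N-:6]C(=O)OC` is an open chain of C5, N8 and N6. C5 is a methylene end, double-bonded to N8. N8 carries the formal positive charge and a methyl group, and N6, bonded to N8, carries the formal negative charge and a methoxycarbonyl group. The alkene `[CH2:7]=[C:1](C)C=O` has a methylene end, C7, double-bonded to C1, and C1 bears a methyl group and a formyl group. The product `COC(=O)[N:6]1[CH2:7][C@@:1](C)(C=O)[CH2:5][N:8]1C` is a neutral molecule with a five-membered ring of two nitrogen atoms and three carbon atoms. In that ring C5 links N8 to C1, and C7 links C1 to N6. Both formal charges are gone from N6 and N8. C1 has four carbon neighbours in the product, C5, C7 and the carbons of its methyl and formyl groups, and is drawn as a stereocentre with one configuration.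

One set of geometries, optimised at B3LYP-D3(BJ)/def2-SVP, serves both levels; each reaction energy is taken between the separate, relaxed molecules of the two sides; electronic energies in the gas phase are used throughout. At M06-2X/def2-TZVP this step's reaction energy is -43.6 kcal/mol; at ωB97M-V/def2-TZVP it is -47.0 kcal/mol, a shift of -3.4 kcal/mol. Over 238 counted steps of this class, the median shift is -2.9 kcal/mol, with eight of ten between -3.4 kcal/mol and -2.3 kcal/mol; this step is among those counted and lies at the lower end of that span. With a further step of this class in hand, its reaction energy at M06-2X/def2-TZVP less 2.9 kcal/mol stands for the one at ωB97M-V/def2-TZVP, give or take 0.6 kcal/mol (how far the span above reaches from its median); the margin is on the shift between the two levels alone, not on how accurate either level is. Applied to this step, the rule turns -43.6 kcal/mol into -46.5 kcal/mol (less 2.9 kcal/mol); the value computed at ωB97M-V/def2-TZVP is -47.0 kcal/mol, a gap of 0.5 kcal/mol, inside the margin.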